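In `C[O:8][C@@H:1](C)[CH2:2]CO>>C[O+:8]=[C-:1]C.OC[CH3:2]`, the reacting carbon C1 is a stereocentre with four different groups on it: a methoxy group, attached through O8; a methyl group; the hydrogen H1; and the methylene carbon C2. Next door, C2 carries two hydrogens and, as its other carbon neighbour, the hydroxymethyl group that ends the chain. The reactant `C[O:8][C@@H:1](C)[CH2:2]CO` is thus an open-chain alcohol and an ether, with five carbons in all: the methoxy carbon, C1, the methyl carbon on C1, C2 and the carbon of the hydroxymethyl group. Its hydroxyl group lies one carbon beyond C2 and stands outside the named atoms. The step takes this one molecule to two. What is called its class here: steps of two public data sets, computed anew, whose bonds form, break and change in order between the same elements and in the same pattern as this one's. Four named atoms take part, C1, C2, O8 and H1, and C1 stands in three of the four bonds that change. Two bonds break, C1-H1 and C1-C2. One bond forms in the same step, C2-H1, so H1 ends on C2. At the saddle point, three of the four named atoms, C1, C2 and H1, form a ring, and O8-C1 lies outside it. The fragment with three carbons, `C[C-:1]=[O+:8]C`, has C1 joined to its methyl group and to O8, and O8-C1 rises to a double bond, drawn with a formal negative charge on C1 and a formal positive charge on O8. The fragment with two carbons, `[CH3:2]CO`, is ethanol, in which C2 is now a methyl carbon. The stereocentre at C1 is gone. Counted from the minimum at the reactant end of the path: electronic energies, gas phase, geometries from B3LYP-D3(BJ)/def2-SVP throughout. The barrier of this step: 89.9 kcal/mol at M06-2X/def2-TZVP; 89.2 kcal/mol at ωB97M-V/def2-TZVP; the move, -0.7 kcal/mol. Eight of ten of the 223 steps of its class computed alike show a move between -2.2 kcal/mol and -0.2 kcal/mol, with a median of -0.8 kcal/mol: this step lies inside that span. The barrier at M06-2X/def2-TZVP with the class's median added came within 1.4 kcal/mol of the barrier at ωB97M-V/def2-TZVP in eight of ten or more of these steps: allow for as much on a next step of the class. For this step too the sum came within the allowance: 89.1 kcal/mol, 0.1 kcal/mol from its barrier at ωB97M-V/def2-TZVP; taken as it is, the barrier at M06-2X/def2-TZVP misses that at ωB97M-V/def2-TZVP by 0.7 kcal/mol; this step is one of the 223 steps counted.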